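The 4-(methoxycarbonyl)phenyl member: `COC(=O)c1ccc([C@H:7]([CH:6]=[CH2:8])[S:5][C:9]#[N:2])cc1>>COC(=O)c1ccc(/[CH:7]=[CH:6]\[CH2:8][N:2]=[C:9]=[S:5])cc1`

The cyclopentyl member: `C1CCC([C@@H:7]([CH:6]=[CH2:8])[S:5][C:9]#[N:2])C1>>C1CCC(/[CH:7]=[CH:6]\[CH2:8][N:2]=[C:9]=[S:5])C1`

Read from left to right, both reactions drawn here are of one class: each is a [3,3]-sigmatropic rearrangement of an allylic cyanate or thiocyanate to an isocyanate or isothiocyanate.

What stays the same in the 4-(methoxycarbonyl)phenyl member and the cyclopentyl member is the allylic thiocyanate unit. In each starting molecule, C7 carries one hydrogen, the sulfur atom S5 and a vinyl unit, in which C6 is double-bonded to the terminal methylene carbon C8. S5 is joined to C9, and C9 is joined to N2 by a triple bond. In each reaction the N2-C8 bond forms and the S5-C7 bond breaks. In the same step, C9-S5 rises to a double bond, N2-C9 drops to a double bond, C7-C6 rises to a double bond and C6-C8 drops to a single bond. The reacting atoms N2, C9, S5, C7, C6 and C8 form a ring of six atoms at the transition state. The one group that changes stands directly on C7, the carbon whose bond to S5 breaks. In the 4-(methoxycarbonyl)phenyl member this group is a benzene ring joined to C7, with a methyl ester at the para position. In the cyclopentyl member it is a saturated ring of five carbon atoms. Each product is an allylic isothiocyanate, with the nitrogen atom N2 on the methylene carbon C8 and the varied group on the alkene carbon C7.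

A gap is called only where it is larger than 1.0 kcal/mol; the zero of both barriers is the reactant at its lowest located minimum; every barrier below is an electronic energy in the gas phase; both levels are asked on one set of geometries, optimised at B3LYP-D3(BJ)/def2-SVP.

At B3LYP-D3(BJ)/def2-SVP, the 4-(methoxycarbonyl)phenyl member has a barrier of 15.2 kcal/mol and the cyclopentyl member one of 17.5 kcal/mol: the 4-(methoxycarbonyl)phenyl member has the lower one, by 2.3 kcal/mol.

At B3LYP-D3(BJ)/def2-TZVP one finds a barrier of 16.3 kcal/mol for the 4-(methoxycarbonyl)phenyl member and of 18.3 kcal/mol for the cyclopentyl member: the two lie 2.0 kcal/mol apart, and the 4-(methoxycarbonyl)phenyl member has the lower barrier.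

The 4-(methoxycarbonyl)phenyl member's barrier moves by +1.1 kcal/mol from B3LYP-D3(BJ)/def2-SVP to B3LYP-D3(BJ)/def2-TZVP, the cyclopentyl member's by +0.8 kcal/mol; the gap between the two, counted as the cyclopentyl member's barrier less the 4-(methoxycarbonyl)phenyl member's, changes from +2.3 kcal/mol to +2.0 kcal/mol, by 0.3 kcal/mol.

Among 206 counted pairs that 148 reactions of the class form, barriers move by 2.0 kcal/mol in the median, gaps by 0.4 kcal/mol, each taken without its sign; in eight of ten pairs the gap moves by 0.7 kcal/mol at most; where the gap is called at B3LYP-D3(BJ)/def2-SVP, in 141 pairs, the order holds at B3LYP-D3(BJ)/def2-TZVP in 134, turns in none and is too close to call in 7; this pair is one of those counted.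

With a further pair of the class in view, carry the gap over from B3LYP-D3(BJ)/def2-SVP to B3LYP-D3(BJ)/def2-TZVP unchanged and allow 0.7 kcal/mol, which covers eight cases of ten; against a gap's 0.4 kcal/mol, a barrier's own median move is 2.0 kcal/mol: twice as much or more; how true either level is lies outside these numbers.

With 0.3 kcal/mol, the move of this pair's gap lies within the 0.7 kcal/mol that eight of ten keep; the 4-(methoxycarbonyl)phenyl member has the lower barrier at B3LYP-D3(BJ)/def2-SVP and at B3LYP-D3(BJ)/def2-TZVP alike: the order holds.

How often such an estimate holds was counted on some computed cases of the class; for further cases it may hold less often.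

Outside that comparison, on the same geometries, the more reliable ωB97M-V/def2-TZVP gives barriers of 25.7 kcal/mol for the 4-(methoxycarbonyl)phenyl member and 26.6 kcal/mol for the cyclopentyl member. By those values the two barriers are too close to rank.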